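`COC(=O)c1ccc([C@H:7]2[CH:6]=[C:2](C(F)(F)F)[O:3]2)cc1>>COC(=O)c1ccc(/[CH:7]=[CH:6]/[C:2](C(F)(F)F)=[O:3])cc1`

`FC(F)(F)[C:2]1=[CH:6][C@@H:7](F)[O:3]1>>FC(F)(F)[C:2](/[CH:6]=[CH:7]/F)=[O:3]`

Read from left to right, both reactions drawn here are of one class: each is a four-electron ring opening of a 2H-oxete.

The single change between the two structures is the group on C7: the 4-(methoxycarbonyl)phenyl member carries there a benzene ring with a methyl ester para to the point of attachment, and the fluoro member carries a fluorine atom. Each reactant is built on a four-membered ring of one oxygen atom and three carbon atoms. The ring runs from O3 to C2, from C2 to C6, from C6 to C7 and from C7 back to O3, with a double bond between C2 and C6. C2 bears a trifluoromethyl group in both members, C6 bears one hydrogen atom, and C7, a stereocentre, bears one hydrogen atom beside the varied group. In both reactions O3-C7 breaks and the ring opens. C2-C6 drops to a single bond, C6-C7 rises to a double bond, and O3-C2 rises to a double bond. The varied group therefore stands directly on a reacting atom, at one end of the bond that breaks. Each product is an open-chain trifluoromethyl ketone with its carbonyl group at C2 and O3, and C2 and the varied group stand trans across the double bond between C6 and C7.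

Gaps of 1.0 kcal/mol or less are left uncalled; electronic energy and the gas phase apply to every barrier here; the two barriers have the same kind of zero: the reactant at its lowest located minimum; one set of geometries, from B3LYP-D3(BJ)/def2-SVP, serves both levels.

For the 4-(methoxycarbonyl)phenyl member the barrier at B3LYP-D3(BJ)/def2-SVP is 16.1 kcal/mol, for the fluoro member it is 17.7 kcal/mol: the two lie 1.6 kcal/mol apart, and the 4-(methoxycarbonyl)phenyl member has the lower barrier.

At ωB97M-V/def2-TZVP the barrier is 20.3 kcal/mol for the 4-(methoxycarbonyl)phenyl member and 20.5 kcal/mol for the fluoro member: the two lie 0.2 kcal/mol apart, too close to call.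

With the change of level the 4-(methoxycarbonyl)phenyl member's barrier moves by +4.2 kcal/mol and the fluoro member's by +2.8 kcal/mol; the gap between the two, counted as the fluoro member's barrier less the 4-(methoxycarbonyl)phenyl member's, changes from +1.6 kcal/mol to +0.2 kcal/mol, by 1.4 kcal/mol.

With 368 pairs of 264 reactions of this class counted, the median size of a barrier's move is 3.5 kcal/mol, that of a gap's move 0.3 kcal/mol; 1.5 kcal/mol or less is the move of eight gaps in ten; of the 296 pairs whose gap is called at B3LYP-D3(BJ)/def2-SVP, the order at ωB97M-V/def2-TZVP is the same in 279, the reverse in none and too close to call in 17; this pair is one of those counted.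

For a further pair of this class, take the gap at B3LYP-D3(BJ)/def2-SVP as the estimate of the gap at ωB97M-V/def2-TZVP, usually to within 1.5 kcal/mol; the barriers themselves move at least twice as far: 3.5 kcal/mol in the median against 0.3 kcal/mol; these numbers are on the change of level alone, not on how true either level is.

Worked on this pair: a move of 1.4 kcal/mol, within the allowance of 1.5 kcal/mol; the pair's order, called at B3LYP-D3(BJ)/def2-SVP, comes too close to call at ωB97M-V/def2-TZVP.

How often such an estimate holds was counted on some computed cases of the class; for further cases it may hold less often.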